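In `CC(=O)[C:8]([CH:9]=[CH2:5])=[N+:2]=[N-:6]` the carbon C8 carries three groups. One is an acetyl group. One is a vinyl group, with C9 as its inner carbon and C5 as its terminal methylene carbon. The third is a diazo group, in which N2 is bonded to C8 and bears the formal positive charge, while the terminal N6 bears the formal negative charge. The atoms C5, C9, C8, N2 and N6 thus form an open chain of five atoms, with C5 and N6 at its two ends. C8 bears no hydrogen, C9 bears one and C5 bears two. The change is drawn as `CC(=O)[C:8]([CH:9]=[CH2:5])=[N+:2]=[N-:6]>>CC(=O)[C:8]1=[CH:9][CH2:5][N:6]=[N:2]1`. The product `CC(=O)[C:8]1=[CH:9][CH2:5][N:6]=[N:2]1` contains a five-membered ring and carries no formal charges. Its ring runs through C8, C9, C5, N6 and N2, and the acetyl group stays on C8. C9 and C5 keep their hydrogens on both sides of the drawing.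

The step drawn here, read from left to right, is a 1,5-electrocyclisation of a vinyldiazo compound to a 3H-pyrazole.

Setting the two drawings side by side gives the bonds involved. C5-N6 forms and closes the ring. C5-C9 and C8-N2 drop to single bonds, and C9-C8 rises to a double bond. N2-N6 is drawn as a double bond on both sides. For the new bond, the bond orders are of Wiberg's kind, in the IAO basis. For the path, what follows is electronic energy at B3LYP-D3(BJ)/def2-SVP in the gas phase wherever nothing else is named, with each barrier counted from the minimum at the reactant end of the path.

The atoms to look at are C5 and N6. At 3% of the stretch of the path in which the bonds change the electronic energy at B3LYP-D3(BJ)/def2-SVP in the gas phase is 15.3 kcal/mol above the minimum at the reactant end of the path, with C5-N6 at 2.57 Å (bond order 0.12). How does the path run between its two ends? The path runs in one stage. Where on it does the transition state lie? The transition state lies at 46% of the stretch of the path in which the bonds change, and judged by how far the bond changes have come, the transition state is central. How high does the transition state stand? The calculation gives a barrier in electronic energy above the minimum at the reactant end of the path at B3LYP-D3(BJ)/def2-SVP in the gas phase that comes to 28.2 kcal/mol. Beside it stands a barrier in electronic energy above the minimum at the reactant end of the path at ωB97M-V/def2-TZVP//B3LYP-D3(BJ)/def2-SVP in the gas phase that comes to 28.0 kcal/mol. Where on the stretch does the new bond between C5 and N6 reach its midpoint? C5-N6 is half changed at 51% of the stretch of the path in which the bonds change.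

The atoms C5 and N6 are again the ones to look at. At 76% of the stretch of the path in which the bonds change the electronic energy at B3LYP-D3(BJ)/def2-SVP in the gas phase is 17.5 kcal/mol above the minimum at the reactant end of the path, with C5-N6 at 1.83 Å (bond order 0.82). At 76% of that stretch the path is not yet at its end: the energy there lies 17.8 kcal/mol above the minimum at the product end of the path. The calculation arrives at a reaction energy of -0.3 kcal/mol in electronic energy between the minima at the two ends of the path at B3LYP-D3(BJ)/def2-SVP in the gas phase. For steps of this kind the more reliable ωB97M-V/def2-TZVP puts the reaction energy about 7 kcal/mol lower than B3LYP-D3(BJ)/def2-SVP does, which would make it about -7 kcal/mol for this step.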